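Start with the bonds that have to be made and broken in `CS[C:3](=[S:4])[O:6][C:5]1([CH:7]2CCC2)CCC1>>CS[C:3]([SH:4])=[O:6].C1C[C:5](=[C:7]2CCC2)C1`: H7-S4 forms, while H7-C7 and C5-O6 break. As drawn, from left to right, this step is a Chugaev elimination.

What can you read off the structures? In `CS[C:3](=[S:4])[O:6][C:5]1([CH:7]2CCC2)CCC1`, O6 stands on C5, a carbon of a four-membered ring. Its neighbour C7 belongs to a second four-membered ring and carries H7. S4 is the sulfur double-bonded to C3. You end with `CS[C:3](=[O:6])[SH:4]` and `C1C[C:5](=[C:7]2CCC2)C1`, so C7-C5 rises to a double bond, O6-C3 rises to a double bond and C3-S4 drops to a single bond. At the saddle point H7, S4, C3, O6, C5 and C7 form a ring of six atoms.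

Where was that saddle point found? At B3LYP-D3(BJ)/def2-SVP: the saddle point and the minima on both sides were optimised there, and every other level you meet today is a single point on those geometries. Two questions are open. How high is the barrier at each level? And what is the reaction energy at each?

Unless the sentence names something else, read every energy as electronic energy at B3LYP-D3(BJ)/def2-SVP in the gas phase and every barrier as measured from the reactant at its lowest located minimum. The optimisation level itself comes with a barrier of 31.6 kcal/mol at B3LYP-D3(BJ)/def2-SVP in the gas phase, in electronic energy, above the reactant at its lowest located minimum. Beside it stands a 16.7 kcal/mol reaction energy at B3LYP-D3(BJ)/def2-SVP in the gas phase, in electronic energy, between the separate, relaxed molecules of the two sides.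

Now take the single point with M06-2X/6-31G(d). What does it make of the saddle point? The calculation arrives at a barrier of 41.7 kcal/mol at M06-2X/6-31G(d)//B3LYP-D3(BJ)/def2-SVP in the gas phase, in electronic energy, above the reactant at its lowest located minimum. Set against the starting level, from B3LYP-D3(BJ)/def2-SVP to M06-2X/6-31G(d)//B3LYP-D3(BJ)/def2-SVP the barrier, counted from the reactant at its lowest located minimum, rises by 10.1 kcal/mol; both barriers are in electronic energy in the gas phase. And the two sides of the reaction? Here you have a 23.6 kcal/mol reaction energy at M06-2X/6-31G(d)//B3LYP-D3(BJ)/def2-SVP in the gas phase, in electronic energy, between the separate, relaxed molecules of the two sides.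

The remaining two levels, ωB97M-V/def2-TZVP and ωB97X-D/def2-TZVP, share a basis set, so take them one functional after the other. With the first of them you get a barrier of 37.9 kcal/mol at ωB97M-V/def2-TZVP//B3LYP-D3(BJ)/def2-SVP in the gas phase, in electronic energy, above the reactant at its lowest located minimum. Its shift is plain: from B3LYP-D3(BJ)/def2-SVP to ωB97M-V/def2-TZVP//B3LYP-D3(BJ)/def2-SVP the barrier, counted from the reactant at its lowest located minimum, rises by 6.3 kcal/mol; both barriers are in electronic energy in the gas phase. For the two sides there is a 16.1 kcal/mol reaction energy at ωB97M-V/def2-TZVP//B3LYP-D3(BJ)/def2-SVP in the gas phase, in electronic energy, between the separate, relaxed molecules of the two sides.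

What about the last one? The saddle point now stands at a barrier of 36.2 kcal/mol at ωB97X-D/def2-TZVP//B3LYP-D3(BJ)/def2-SVP in the gas phase, in electronic energy, above the reactant at its lowest located minimum. Once more, look at the shift: from B3LYP-D3(BJ)/def2-SVP to ωB97X-D/def2-TZVP//B3LYP-D3(BJ)/def2-SVP the barrier, counted from the reactant at its lowest located minimum, rises by 4.6 kcal/mol; both barriers are in electronic energy in the gas phase. The two sides close the list with a 13.5 kcal/mol reaction energy at ωB97X-D/def2-TZVP//B3LYP-D3(BJ)/def2-SVP in the gas phase, in electronic energy, between the separate, relaxed molecules of the two sides.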